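Start with the bonds to make and break in `CC(C)C/[N:3]=[CH:4]/[N-:5][N+:9]#[C:7]C>>CC(C)C[n:3]1[c:7](C)[n:9][n:5][cH:4]1`. C7-N3 forms, and that is the one new bond; no bond breaks. C4-N3 drops to a single bond, and N5-C4 rises to a double bond. C7-N9, drawn triple on the left, is drawn double on the right. As drawn, from left to right, this step is a ring closure of an N-imidoyl nitrile imine to a 4H-1,2,4-triazole.

How high is the saddle point on the way to that ring? And what do you mean by "the barrier" once you have several kinds of energy to choose from? Let us fix the terms. Unless something else is named, an energy here is an electronic energy at ωB97M-V/def2-TZVP on geometries from B3LYP-D3(BJ)/def2-SVP in the gas phase and a barrier is counted from the reactant at its lowest located minimum.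

Begin with the bare electronic energy: the calculation finds a 4.3 kcal/mol barrier in electronic energy above the reactant at its lowest located minimum at ωB97M-V/def2-TZVP//B3LYP-D3(BJ)/def2-SVP in the gas phase. What happens when you bring in zero-point energy? Your next entry is a 3.9 kcal/mol barrier in electronic energy with zero-point energy above the reactant at its lowest located minimum at ωB97M-V/def2-TZVP//B3LYP-D3(BJ)/def2-SVP in the gas phase. Put as a shift, at B3LYP-D3(BJ)/def2-SVP in the gas phase, electronic energy with zero-point energy in place of electronic energy moves the barrier, counted from the reactant at its lowest located minimum, by 0.4 kcal/mol: the two values count as about the same. Go on to enthalpy, and you reach a 3.3 kcal/mol barrier in enthalpy above the reactant at its lowest located minimum at ωB97M-V/def2-TZVP//B3LYP-D3(BJ)/def2-SVP in the gas phase.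

Now the quantity you will meet most often. It is the activation term that enters the rate constant: the gap between the reactant and the saddle point at a given temperature and pressure, with thermal motion counted. With harmonic modes, you get a 5.2 kcal/mol barrier in free energy (harmonic, 1 atm) above the reactant at its lowest located minimum at ωB97M-V/def2-TZVP//B3LYP-D3(BJ)/def2-SVP in the gas phase. As a shift, at B3LYP-D3(BJ)/def2-SVP in the gas phase, free energy (harmonic, 1 atm) in place of electronic energy moves the barrier, counted from the reactant at its lowest located minimum, by 0.9 kcal/mol: the two values count as about the same. Treat the low modes differently and you have a 4.7 kcal/mol barrier in free energy (low modes after Grimme, 1 atm) above the reactant at its lowest located minimum at ωB97M-V/def2-TZVP//B3LYP-D3(BJ)/def2-SVP in the gas phase. Here the shift runs like this: at B3LYP-D3(BJ)/def2-SVP in the gas phase, free energy (low modes after Grimme, 1 atm) in place of electronic energy moves the barrier, counted from the reactant at its lowest located minimum, by 0.4 kcal/mol: the two values count as about the same.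

What about the standard state? Change it, and the harmonic treatment stands at a 5.2 kcal/mol barrier in free energy (harmonic, 1 M) above the reactant at its lowest located minimum at ωB97M-V/def2-TZVP//B3LYP-D3(BJ)/def2-SVP in the gas phase. The Grimme treatment on that state stands at a 4.7 kcal/mol barrier in free energy (low modes after Grimme, 1 M) above the reactant at its lowest located minimum at ωB97M-V/def2-TZVP//B3LYP-D3(BJ)/def2-SVP in the gas phase.

From where do you count? The minimum at the reactant end of the path is a starting point of its own, and from it the calculation has a 4.3 kcal/mol barrier in electronic energy above the minimum at the reactant end of the path at ωB97M-V/def2-TZVP//B3LYP-D3(BJ)/def2-SVP in the gas phase.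

And where does the step lead? The step has a reaction energy of -61.6 kcal/mol in electronic energy between the minima at the two ends of the path at ωB97M-V/def2-TZVP//B3LYP-D3(BJ)/def2-SVP in the gas phase. The path shows a reaction energy of -54.1 kcal/mol in electronic energy between the minima at the two ends of the path at B3LYP-D3(BJ)/def2-SVP in the gas phase.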